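I start at the reactant end of the path, with the structures. The step as drawn is `C[C@H:4]1[C:1](F)=[CH:6][CH2:8][S:9]1(=O)=O>>C/[CH:4]=[C:1](/F)[CH:6]=[CH2:8].O=[S:9]=O`. As drawn, from left to right, this step is a cheletropic loss of sulfur dioxide from a 3-sulfolene to a diene.

I read the reactant atom by atom. The ring has five atoms: C4, C1, C6, C8 and S9. S9 carries two oxygens, each doubly bonded, and two ring bonds to carbon. C4 carries the methyl group and one hydrogen, and it is a stereocentre as drawn. C1 carries the fluorine and no hydrogen. C6 carries one hydrogen. C8 is a methylene group between C6 and S9. The ring's one double bond joins C1 and C6.

Now the right-hand side. S9 leaves with both its oxygens as sulfur dioxide. The four carbons stay joined as an open chain, in the order C4, C1, C6, C8. Two bonds must break: C4-S9 and C8-S9. C4-C1 rises to a double bond. C6-C8 rises to a double bond. C1-C6 drops to a single bond. The fluorine stays on C1 and the methyl group stays on C4. I count hydrogens on each carbon on both sides and get the same numbers, so no hydrogen moves. C4 is a stereocentre on the left and a doubly bonded carbon on the right.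

That settles what changes. What stays open? How high is the top of the path? Where along the path does the transition state lie? Do the two bonds to sulfur change together or one after the other? Does the path have one stage or more?

I fix two conventions now. The level is B3LYP-D3(BJ)/def2-SVP in the gas phase and the energies are given in electronic energy, unless something else is named; a barrier is counted from the minimum at the reactant end of the path. The charges are IAO charges and the bond orders are of Wiberg's kind, in the IAO basis.

I walk the path from the reactant end. My eye stays on S9 and its two carbon neighbours, C4 and C8. 26% into the stretch of the path in which the bonds change, the electronic energy at B3LYP-D3(BJ)/def2-SVP in the gas phase stands at 16.5 kcal/mol above the minimum at the reactant end of the path; C4-S9 is 2.02 Å long (bond order 0.59), C8-S9 is 2.16 Å long (0.53).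

Next I go to the top of the path. Where does it lie? The transition state comes at 51% of the stretch of the path in which the bonds change. Judged by how far the bond changes have come, the transition state is central.

How high is that point? The climb to it comes out as a 22.4 kcal/mol barrier in electronic energy above the minimum at the reactant end of the path at B3LYP-D3(BJ)/def2-SVP in the gas phase, with a 37.0 kcal/mol barrier in electronic energy above the minimum at the reactant end of the path at ωB97M-V/def2-TZVP//B3LYP-D3(BJ)/def2-SVP in the gas phase right beside it.

Now I take the two bonds to sulfur one at a time. For each one I ask where it stands in its own change. C4-S9 reaches half of its change at 52% of the stretch of the path in which the bonds change. C8-S9 reaches half of its change at 43% of that stretch.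

I still owe the question on the shape of the whole path. The path runs in one stage.

I go on along the path and look at S9, C4 and C8 once more. 98% into the stretch of the path in which the bonds change, the electronic energy at B3LYP-D3(BJ)/def2-SVP in the gas phase stands at 10.8 kcal/mol above the minimum at the reactant end of the path; C4-S9 is 2.74 Å long (bond order 0.08), C8-S9 is 2.87 Å long (0.05). At 98% of that stretch the path is not yet at its end: the energy there lies 10.6 kcal/mol above the minimum at the product end of the path. The step has a 0.2 kcal/mol reaction energy in electronic energy between the minima at the two ends of the path at B3LYP-D3(BJ)/def2-SVP in the gas phase. For steps of this kind the more reliable ωB97M-V/def2-TZVP puts the reaction energy about 13 kcal/mol higher than B3LYP-D3(BJ)/def2-SVP does, which would make it about +13 kcal/mol for this step.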